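`COC(=O)[CH2:2][CH2:9][S@:7](C)=[O:8]`

A methyl ester group sits on C2 and a sulfoxide sulfur, S7, sits on C9 in the reaction as drawn: `COC(=O)[CH2:2][CH2:9][S@:7](C)=[O:8]>>COC(=O)[CH:2]=[CH2:9].C[S:7][OH:8]`.

As drawn, from left to right, this step is a sulfoxide syn elimination.

What does the reactant `COC(=O)[CH2:2][CH2:9][S@:7](C)=[O:8]` hold at its reacting atoms? C2 is a methylene carbon joined to the carbonyl carbon of the ester group, and H2 is one of its two hydrogens. C9 is a second methylene carbon, joined to C2 by a single bond and to S7 on its other side. S7 carries three atoms as drawn: C9, the carbon of a methyl group, and O8, and its configuration is drawn as defined. No atom carries a formal charge, and none of the three molecules holds a ring.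

How are the atoms that change linked to one another? Read along the reactant, they form an unbranched chain: H2, C2, C9, S7, O8. H2 stands at one end and O8 at the other.

Which bonds change? Two bonds break, H2-C2 and C9-S7. One bond forms, H2-O8, between the two ends of that chain. C2-C9 rises to a double bond, and S7-O8 drops to a single bond. All of these changes belong to the same step, and one molecule gives two.

What is new in the products? The alkene `[CH2:9]=[CH:2]C(=O)OC` has C2 bearing the ester group and one hydrogen, and C9 bearing two hydrogens as a methylene end. In `C[S:7][OH:8]`, S7 bears the methyl group and O8, and O8 now bears the former H2.

Counted from the reactant at its lowest located minimum: electronic energies, gas phase, geometries from B3LYP-D3(BJ)/def2-SVP throughout.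

This step's barrier is 23.3 kcal/mol at M06-2X/def2-TZVP and 25.3 kcal/mol at ωB97M-V/def2-TZVP: it moves by +2.0 kcal/mol.

For that change the class's median is +1.6 kcal/mol over 48 steps computed alike; eight of ten lie between +1.1 kcal/mol and +1.8 kcal/mol; this step lies over the upper end of that span.

A next step of this class computed alike: its barrier at M06-2X/def2-TZVP plus the class's median, give or take 0.5 kcal/mol, is what to expect at ωB97M-V/def2-TZVP: it held in eight of ten or more of these steps.

For this step too the sum came within the allowance: 24.9 kcal/mol, 0.4 kcal/mol from its barrier at ωB97M-V/def2-TZVP; the allowance is the longer of the span's two sides, so a step beyond the span's nearer end can still lie within the allowance; without the median added the miss is 2.0 kcal/mol; this step is one of the 48 steps counted.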